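`CC(=O)/[CH:2]=[CH:9]/[CH:5]=[CH2:6].C=C[CH:7]=[O:1]>>C=C[C@@H:7]1[C@H:2](C(C)=O)[CH:9]=[CH:5][CH2:6][O:1]1`

`C/[CH:2]=[CH:9]/[CH:5]=[CH2:6].C=C[CH:7]=[O:1]>>C=C[C@@H:7]1[C@H:2](C)[CH:9]=[CH:5][CH2:6][O:1]1`

Taken from left to right as drawn, the one reaction is a hetero-Diels-Alder reaction of a diene with a heterodienophile and so is the other.

Common to the acetyl member and the methyl member is the aldehyde on the left-hand side, whose carbonyl carbon C7 bears the oxygen O1 and a vinyl group. Also common is the four-carbon chain of the other molecule on that side, running through C2, C9, C5 and C6, with double bonds C2-C9 and C5-C6 and a methylene end at C6. The right-hand side of each reaction holds one molecule, built on a six-membered ring of O1, C7, C2, C9, C5 and C6. In both members, this ring has two bonds that the left-hand side lacks: C2-C7 and C6-O1. Three double bonds of the left-hand side are gone: C2-C9, C5-C6 and C7-O1 each drops to a single bond. C9-C5 rises to a double bond. The one group that is changed stands on C2: an acetyl group in the acetyl member, a methyl group in the methyl member. On the left-hand side, it sits on the chain end that carries the double bond to C9. On the right-hand side, it sits on the same atom, now a ring carbon bonded to C7 and C9. On each side, then, the group stands directly on an atom whose bonds change.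

The structures of reactants and products were optimised once, in the gas phase, and both media use them; the four reaction energies are electronic energies, computed at B3LYP-D3(BJ)/def2-SVP; one definition serves both members: right-hand side less left-hand side, taken between the separate, relaxed molecules of the two sides; reaction energies are ranked with their signs, the more negative being the lower, and not ranked at 1.0 kcal/mol or less apart.

The reaction energies in the gas phase are -17.7 kcal/mol (the acetyl member) and -20.9 kcal/mol (the methyl member), so that the methyl member lies 3.2 kcal/mol lower.

For the reaction energy in a conductor-like polarizable continuum model of acetonitrile the calculation returns -14.6 kcal/mol for the acetyl member and -18.0 kcal/mol for the methyl member, so that the methyl member lies 3.4 kcal/mol lower.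

Run the methyl member's reaction forwards and the acetyl member's backwards, on paper: the energy of that exchange is the methyl member's reaction energy less the acetyl member's.

Putting the conductor-like model of acetonitrile in place of the gas phase shifts the acetyl member's reaction energy by +3.1 kcal/mol and the methyl member's by +2.9 kcal/mol; the difference between the two changes by 0.2 kcal/mol, from -3.2 kcal/mol to -3.4 kcal/mol.

For 479 pairs from 470 reactions of the class, a reaction energy shifts by 2.1 kcal/mol in the median, a difference by 0.6 kcal/mol (sizes only); eight in ten differences change by 1.3 kcal/mol at most; a lower member is named in the gas phase in 337 pairs; in the conductor-like model of acetonitrile that member stays lower in 318, gives way in 1, and the call is too close in 18; that count includes this pair.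

For a pair of the class that was not counted, the difference in the conductor-like model of acetonitrile can be put equal to the one in the gas phase, a rule that is off by 1.3 kcal/mol or less eight times out of ten; of the 337 ranked pairs the ranking survives in 318; the 0.6 kcal/mol of a difference compares with 2.1 kcal/mol for a reaction energy on its own: at least double; the counts compare one setting with the other and give no verdict on the continuum model.

This pair's own difference changes by 0.2 kcal/mol between the two settings, within the rule's 1.3 kcal/mol; the methyl member stays the lower member, in the gas phase and in the conductor-like model of acetonitrile.

How often such an estimate holds was counted on some computed cases of the class; for further cases it may hold less often.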